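The forecaster could see the structures, the bonds that change, the level and the medium; it could see no number of the calculation. The step as drawn is `C[N:7](C)Cc1ccc(Br)cc1.C#C[CH2:5][Br:6]>>C#C[CH2:5][N+:7](C)(C)Cc1ccc(Br)cc1.[Br-:6]`. The step drawn here, read from left to right, is a Menshutkin reaction (an amine with an alkyl halide). Partner A is `C[N:7](C)Cc1ccc(Br)cc1`, which bears N7, and partner B is `C#C[CH2:5][Br:6]`, which bears C5 and Br6.

What can be read from the drawing? On the left, N7 carries two methyl groups and a benzyl group whose ring bears a bromine para to the methylene. C5 is a methylene held between the alkyne and Br6. On the right, N7-C5 is a new bond and C5-Br6 is lost. N7 carries a formal positive charge there, and Br6 stands free as bromide.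

What has to be known beyond that? There are three things: the height of the barrier, the two lengths at the transition state, and where that state lies on the path. The forecaster reasoned that the three groups would shield the lone pair on N7 somewhat. It reasoned that the remote ring bromine should withdraw only mildly. The forecaster expected the alkyne beside C5 to ease the attack. It thought bromide would leave well. The forecaster argued that the medium should help, since neutral reactants become ions. It reasoned that the product ions would owe their stability to the medium alone, and that the step would not run strongly downhill. The forecaster concluded that the transition state would be central. It expected N7-C5 to be partly formed and C5-Br6 to be stretched well beyond its normal length. The forecaster guessed one figure for the barrier and one for each of those two lengths.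

Any height needs its terms fixed: what follows is electronic energy at ωB97M-V/def2-TZVP on geometries from B3LYP-D3(BJ)/ma-def2-SVP (with p functions on hydrogen) in a conductor-like polarizable continuum model of acetonitrile wherever nothing else is named, with each barrier counted from the separated molecules; the geometries were optimised in that medium too. How high is the climb, then? The calculation finds a 10.2 kcal/mol barrier in electronic energy above the separated molecules at ωB97M-V/def2-TZVP//B3LYP-D3(BJ)/ma-def2-SVP (with p functions on hydrogen) in a conductor-like polarizable continuum model of acetonitrile. The blind forecast of 22.0 kcal/mol for the barrier in electronic energy above the separated molecules at ωB97M-V/def2-TZVP//B3LYP-D3(BJ)/ma-def2-SVP (with p functions on hydrogen) in a conductor-like polarizable continuum model of acetonitrile was 11.8 kcal/mol too high. And what lies between the two ends of the step? Here the computed answer is a reaction energy of -22.8 kcal/mol in electronic energy between the separate, relaxed molecules of the two sides at ωB97M-V/def2-TZVP//B3LYP-D3(BJ)/ma-def2-SVP (with p functions on hydrogen) in a conductor-like polarizable continuum model of acetonitrile. In electronic energy at this level, the step runs further downhill than the forecaster expected.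

Now the geometry. A stretched contact means something only beside its end point, so each bond needs two lengths. The path ends with N7-C5 at 1.52 Å at the product end of the path, and the optimised saddle structure has N7-C5 at 2.34 Å at the transition state. The forecast of 2.15 Å for N7-C5 was 0.19 Å too short. For the bond that breaks, the path starts with C5-Br6 at 2.01 Å at the reactant end of the path, and the saddle structure has C5-Br6 at 2.42 Å at the transition state. The forecast of 2.45 Å for C5-Br6 was 0.03 Å too long, which counts as a hit. How straight is the approach? The same structure has an angle N7-C5-Br6 of 166° at the transition state.

What did it cost to reach that shape? The electronic distortion energy of partner B at B3LYP-D3(BJ)/ma-def2-SVP (with p functions on hydrogen) in a conductor-like polarizable continuum model of acetonitrile, 13.6 kcal/mol, is larger than that of partner A, 1.0 kcal/mol. Beside this the calculation sets an electronic interaction energy of -12.9 kcal/mol between the two distorted partners at the transition state at B3LYP-D3(BJ)/ma-def2-SVP (with p functions on hydrogen) in a conductor-like polarizable continuum model of acetonitrile.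

Lengths leave one question open, and it needs a definition: by bond order is meant the Wiberg bond order in the IAO basis, by charge the IAO charge, at B3LYP-D3(BJ)/ma-def2-SVP (with p functions on hydrogen). Where has the charge gone? N7 carries -0.24 e on N7 at the reactant end of the path and -0.14 e on N7 at the transition state. Br6 carries -0.12 e on Br6 at the reactant end of the path and -0.53 e on Br6 at the transition state. Counted by molecule, partner A has given up 0.27 e of charge at the transition state, and partner B has taken up 0.27 e of charge at the transition state.

Does the path hold a second stage? In the calculation, along the path the bonds change in one stage. The last thing to ask is how far the bonds have come. The saddle structure has N7-C5 with a bond order of 0.25 at the transition state and C5-Br6 with a bond order of 0.51. N7-C5 stands at 26% of its change in bond order, and C5-Br6 stands at 45% of its change in bond order. The two forming and breaking bonds have made 36% of their change in bond order on average. The blind forecast that the transition state would be central does not hold: the saddle point is early.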